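`C[C:6]#[C:2][C:3](O)=[O:1].[H][H]`

A ring of six atoms, C6, C2, C3, O1, Ha and Hb, carries all the bond changes at the saddle point of the step `C[C:6]#[C:2][C:3](O)=[O:1].[H][H]>>C[CH:6]=[C:2]=[C:3](O)[OH:1]`. On the left stand the acid, with a methyl group on C6 and the carboxyl carbon C3 on C2 of the triple bond, and a hydrogen molecule, Ha-Hb. Reading round the drawn structures, Ha-Hb breaks. C6-Hb forms at the alkyne carbon that bears the methyl group, and O1-Ha forms at the carbonyl oxygen, so two bonds form and one breaks. C3-O1 drops to a single bond, C3-C2 rises to a double bond, and C6-C2 goes from a triple bond to a double bond as drawn. The product has C6, C2 and C3 in a row joined by two double bonds, with Hb on C6 and two hydroxyl groups on C3.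

The saddle point and the minima on both sides were optimised at B3LYP-D3(BJ)/def2-SVP in the gas phase, and every other level here is a single point on those geometries. How high is the barrier of this step at the level of the geometry? How far, and which way, does the number shift at each other level? Energies are given in electronic energy at B3LYP-D3(BJ)/def2-SVP in the gas phase, unless something else is named, and a barrier is counted from the separated molecules.

The dispersion term comes first. At B3LYP-D3(BJ)/def2-SVP, in electronic energy, the D3(BJ) dispersion term lowers the barrier, counted from the separated molecules, by 3.0 kcal/mol. Two further levels differ from the level of the geometry in functional and in basis set. The first of them is M06-2X/def2-TZVP: in electronic energy in the gas phase, the change from B3LYP-D3(BJ)/def2-SVP to M06-2X/def2-TZVP//B3LYP-D3(BJ)/def2-SVP raises the barrier, counted from the separated molecules, by 8.3 kcal/mol. The remaining level is ωB97M-V/def2-TZVP: in electronic energy in the gas phase, the change from B3LYP-D3(BJ)/def2-SVP to ωB97M-V/def2-TZVP//B3LYP-D3(BJ)/def2-SVP raises the barrier, counted from the separated molecules, by 5.7 kcal/mol. The barriers themselves come in the same order of levels: with the saddle point and the minima on both sides kept as optimised at B3LYP-D3(BJ)/def2-SVP, the barrier in electronic energy above the separated molecules in the gas phase comes to 39.5 kcal/mol at B3LYP-D3(BJ)/def2-SVP, 42.5 kcal/mol at B3LYP/def2-SVP, 47.8 kcal/mol at M06-2X/def2-TZVP and 45.2 kcal/mol at ωB97M-V/def2-TZVP.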